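The 4-cyanophenyl member: `N#Cc1ccc([C:6](/[CH:4]=[CH:7]\[CH:8]=[CH2:1])=[CH2:9])cc1>>N#Cc1ccc([C:6]2=[CH:4][CH:7]=[CH:8][CH2:1][CH2:9]2)cc1`. The phenoxy member: `c1ccc(O[C:6](/[CH:4]=[CH:7]\[CH:8]=[CH2:1])=[CH2:9])cc1>>c1ccc(O[C:6]2=[CH:4][CH:7]=[CH:8][CH2:1][CH2:9]2)cc1`.

The two reactions shown share their class: either one, taken from left to right as drawn, is a 6 pi electrocyclic ring closure.

One group separates the two structures: the substituent on C6, a 4-cyanophenyl group in the 4-cyanophenyl member and a phenoxy group in the phenoxy member. The left-hand side of each member is an open triene, a chain of six carbon atoms running C9, C6, C4, C7, C8, C1, with the group as a branch on C6. The right-hand side of each member is a six-membered carbocycle with two double bonds. The bond changes are the same in the two members. The new bond C1-C9 joins the two methylene ends of the chain and closes the ring. C1-C8, C7-C4 and C6-C9, double bonds on the left-hand side, each drop to a single bond. C4-C6 and C8-C7 each rise to a double bond. C6 is itself an atom whose bonds change, and the group stands directly on it on each side. In the 4-cyanophenyl member a carbon of the benzene ring is bonded to C6, and the cyano group stands further off, at the opposite end of that ring. In the phenoxy member an oxygen atom is bonded to C6, and the benzene ring stands further off, on that oxygen.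

Lower means further towards the negative; at 1.0 kcal/mol or less apart, two reaction energies are too close to call; reactants and products keep the structures optimised at B3LYP-D3(BJ)/def2-SVP, where their harmonic frequencies are computed as well; right-hand side less left-hand side, taken between the reactant and the product, each at its lowest located minimum: that is either member's reaction energy; the four reaction energies are computed at B3LYP-D3(BJ)/def2-SVP for the gas phase; free energy is meant at 298.15 K, with each molecule as an ideal gas at 1 atm.

Taken in electronic energy, the reaction energy is -22.0 kcal/mol in the 4-cyanophenyl member's case and -19.0 kcal/mol in the phenoxy member's, so that the 4-cyanophenyl member lies 3.0 kcal/mol lower.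

The reaction energies in free energy are -18.6 kcal/mol (the 4-cyanophenyl member) and -15.7 kcal/mol (the phenoxy member); the 4-cyanophenyl member's reaction energy is the lower of the two, by 2.9 kcal/mol.

The difference, the phenoxy member's reaction energy less the 4-cyanophenyl member's, is what a formal exchange would cost or give: the phenoxy member's reaction forwards together with the 4-cyanophenyl member's backwards.

On going from electronic energy to free energy the reaction energy of the 4-cyanophenyl member shifts by +3.4 kcal/mol, the one of the phenoxy member by +3.3 kcal/mol; the difference was +3.0 kcal/mol and becomes +2.9 kcal/mol: a change of 0.1 kcal/mol.

For 146 counted pairs from 97 reactions of the class, the median shift of a reaction energy is 3.2 kcal/mol in size, the median change of a difference 0.2 kcal/mol; eight in ten differences change by 0.7 kcal/mol or less; ranking is possible in electronic energy for 101 pairs: in free energy the ranking comes out the same in 84, opposite in none, too close to call in 17; this pair was itself counted for the class.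

For one more pair from the class, the difference in electronic energy serves as the estimate in free energy, to within 0.7 kcal/mol eight times out of ten; the lower member stays the lower in 84 of 101 pairs that can be ranked; single reaction energies are shifted at least twice as much, 3.2 kcal/mol against 0.2 kcal/mol in the median; whether the harmonic treatment is right in itself, these counts do not say.

Carried over unchanged, this pair's difference would be off by 0.1 kcal/mol, within the 0.7 kcal/mol allowed; in electronic energy as in free energy, the lower reaction energy belongs to the 4-cyanophenyl member.

How often such an estimate holds was counted on some computed cases of the class; for further cases it may hold less often.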